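`COC(=O)C[C:3](=[O:7])[Si:5](C)(C)C`

Si5-O7 forms and Si5-C3 breaks in the reaction drawn as `COC(=O)C[C:3](=[O:7])[Si:5](C)(C)C>>COC(=O)C[C:3][O:7][Si:5](C)(C)C`. The step drawn here, read from left to right, is a 1,2-shift of silicon from carbon to oxygen in an acylsilane. One molecule goes in and one comes out, and every atom on the left stands again on the right; what differs is the way three of those atoms are joined.

Take the reactant atom by atom. C3 is a carbonyl carbon with three neighbours: O7, held by a double bond; Si5, held by a single bond; and the carbon of a methylene group. O7 has C3 as its one neighbour. Si5 carries three methyl groups beside C3, and these make up a trimethylsilyl group on the carbonyl carbon. The methylene group next to C3 is joined in turn to a methyl ester, so the ester's carbonyl carbon stands two bonds from C3, with one methylene carbon between them. The reactant thus holds two carbonyl groups, the one at C3 and the one of the ester.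

In the step, Si5-O7 forms and Si5-C3 breaks. C3-O7 drops to a single bond. Si5 has four neighbours on both sides: the three methyl groups and one further atom, which is C3 on the left and O7 on the right. O7 ends with two neighbours, C3 and Si5. C3 ends with two neighbours as well, O7 and the methylene carbon, and it bears no hydrogen. The product is therefore drawn as a carbene, with a trimethylsilyloxy group on one side of C3 and the ester-bearing methylene group on the other. Its one remaining carbonyl group is that of the ester.

No formal charge is drawn on any atom on either side. The methyl ester and the methylene group carry no labels, and they stand on the right as they stand on the left. The three methyl groups stay on silicon throughout. The reacting atoms are C3, O7 and Si5: a carbonyl carbon, its oxygen, and the silicon attached to that carbon.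

Counted from the minimum at the reactant end of the path, the energies are electronic, at B3LYP-D3(BJ)/def2-SVP in the gas phase; how far a bond has come is measured by the share made of its change in Wiberg bond order from end to end of the path. 37.3 kcal/mol up to the saddle point, +28.8 kcal/mol from end to end of the path. The saddle point has Si5-O7 at 1.89 Å (bond order 0.39) and Si5-C3 at 2.05 Å (bond order 0.47). On the mean the two forming and breaking bonds have come 50% of their way at the saddle point; the 50 steps of its class computed alike show a median of 56%, eight of ten between 50% and 62%: this step lies at the lower edge of that span, within a point of its end. Cut in two at their median reaction energy, +32.5 kcal/mol, these steps part so: the less uphill half has its saddle points at a median of 51%, the other half at 58%: in this class the bonds have come less far at the saddle points of the less uphill steps; this step is of the less uphill half. Three classes computed alike, in the order of their median reaction energies, each with that median and with the median of how far the bonds have come at its saddle points: 59 steps of the kind a 1,3-dipolar cycloaddition of a nitrile oxide to a nitrile: -52.5 kcal/mol, 21%; 39 steps of the kind a 1,4-shift of a hydrogen from the syn alkyl group of a carbonyl oxide to its end oxygen: -17.0 kcal/mol, 43%; this step's own class, 50 steps: +32.5 kcal/mol, 56%. A next step of this step's class has 6 points to allow for around the class's median: eight of ten or more of its steps keep within that; less far the less uphill that next step is.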